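`COc1ccc([N+:2]([BH3-:4])=[CH2:1])cc1>>COc1ccc([N:2]([BH2:4])[CH3:1])cc1`

`CCC[N+:2]([BH3-:4])=[CH2:1]>>CCC[N:2]([BH2:4])[CH3:1]`

Taken from left to right as drawn, each of the two reactions is a hydride shift from boron to carbon in the Lewis adduct of a borane and an imine.

Same core in both, start there. On the left-hand side of the 4-methoxyphenyl member and of the propyl member, N2 has a double bond to the methylene carbon C1 and a single bond to B4. B4 carries three hydrogens, one of them H4. Formal charges as drawn: plus on N2, minus on B4. The right-hand side shows neither charge: N2 has three single bonds, to B4, to C1 and to the varied group; B4 has two hydrogens; C1 is a methyl carbon with the former H4 as its third hydrogen. New on the right: the H4-C1 bond forms. Gone: the B4-H4 bond breaks. And C1-N2 drops to a single bond.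

The one swapped item is the group on N2. In the 4-methoxyphenyl member it is a benzene ring bound through a ring carbon, with the methoxy group on the ring carbon opposite. In the propyl member it is a straight chain of three carbons bound through its end carbon. On each side of both reactions the group stands directly on N2, an atom whose bonds change; the methoxy group stands further off, across the ring.

The structures of reactants and products were optimised once, in the gas phase, and both media use them; the reaction energies compared are electronic ones, from the single level B3LYP-D3(BJ)/def2-SVP; a difference of 1.0 kcal/mol or less is too close to call; above that, the lower reaction energy is the more negative or less positive one; right-hand side less left-hand side, taken between the reactant and the product, each at its lowest located minimum: that is either member's reaction energy.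

In the gas phase, -30.4 kcal/mol is computed as the reaction energy of the 4-methoxyphenyl member, -29.6 kcal/mol as that of the propyl member; with a difference of 0.8 kcal/mol no lower member is named.

The reaction energies in a conductor-like polarizable continuum model of acetonitrile are -24.4 kcal/mol (the 4-methoxyphenyl member) and -22.9 kcal/mol (the propyl member): a difference of 1.5 kcal/mol, and the 4-methoxyphenyl member lies lower.

Subtracting the 4-methoxyphenyl member's reaction energy from the propyl member's gives the energy of a formal exchange: the propyl member's reaction forwards, the 4-methoxyphenyl member's backwards.

The 4-methoxyphenyl member's reaction energy shifts by +6.0 kcal/mol between the gas phase and the conductor-like model of acetonitrile; the propyl member's shifts by +6.7 kcal/mol: the difference goes from +0.8 kcal/mol to +1.5 kcal/mol, a change of 0.7 kcal/mol.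

In this class, where 130 pairs of 95 reactions are counted, signs aside, the median is 5.9 kcal/mol for a reaction energy's shift and 0.6 kcal/mol for a difference's change, and 1.0 kcal/mol bounds the change in eight pairs out of ten; a lower member is named in the gas phase in 86 pairs; in the conductor-like model of acetonitrile that member stays lower in 75, gives way in none, and the call is too close in 11; this pair is one of the pairs counted for the class.

Looking ahead to the next pair of this class, carry the difference in the gas phase over unchanged; eight times out of ten the difference in the conductor-like model of acetonitrile lies within 1.0 kcal/mol of that; the ranking is kept in 75 of 86 ranked pairs; a difference changes by 0.6 kcal/mol in the median, a reaction energy on its own shifts by 5.9 kcal/mol: at least twice as much; agreement between the two settings is counted; the accuracy of the continuum model is a separate matter.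

Held against that rule, this pair's difference changes by 0.7 kcal/mol, within the rule's 1.0 kcal/mol; no ranking can be given in the gas phase; in the conductor-like model of acetonitrile the 4-methoxyphenyl member is the lower.

How often such an estimate holds was counted on some computed cases of the class; for further cases it may hold less often.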